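What is the barrier of the step `COc1ccc(C[S:4][O:8][CH2:9][C:7]#[CH:2])cc1>>COc1ccc(C[S@:4]([CH:2]=[C:7]=[CH2:9])=[O:8])cc1`, and how does that number depend on the level of theory at which the energy of one and the same saddle point is taken?

The bond C2-S4 forms and the bond C9-O8 breaks. In the reactant, S4 is bound to O8 and to the benzylic methylene carbon of the methoxybenzyl group. O8 is bonded to C9, C9 to C7, and C7 carries the triple bond to the terminal carbon C2. The new bond joins the two ends of the chain S4, O8, C9, C7, C2. Beside these changes, the drawn structures show that C7-C9 rises to a double bond, O8-S4 rises to a double bond, and C2-C7 drops to a double bond. The aromatic ring and its methoxy group keep their bonds as drawn. As drawn, from left to right, this step is a [2,3]-sigmatropic rearrangement of a propargylic sulfenate to an allenyl sulfoxide. At the transition state the reacting atoms form a ring of five atoms.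

How high does this saddle point lie above the reactant, and what happens to the figure when the geometries stay and the level changes?

What follows is electronic energy at ωB97M-V/def2-TZVP on geometries from B3LYP-D3(BJ)/def2-SVP in the gas phase wherever nothing else is named, with each barrier counted from the reactant at its lowest located minimum. The saddle point stands at a 21.7 kcal/mol barrier in electronic energy above the reactant at its lowest located minimum at ωB97M-V/def2-TZVP//B3LYP-D3(BJ)/def2-SVP in the gas phase. The same structures can now be taken through each level in turn. With the saddle point and the minima on both sides kept as optimised at B3LYP-D3(BJ)/def2-SVP, the barrier in electronic energy above the reactant at its lowest located minimum in the gas phase comes to 21.0 kcal/mol at B3LYP-D3(BJ)/def2-SVP, 16.6 kcal/mol at B3LYP-D3(BJ)/def2-TZVP, 20.7 kcal/mol at PBE0-D3(BJ)/def2-SVP, 21.5 kcal/mol at ωB97X-D/def2-TZVP and 21.7 kcal/mol at ωB97M-V/def2-TZVP. Each figure also has its distance from the level that produced the geometries. Within the same functional, going from B3LYP-D3(BJ)/def2-SVP to B3LYP-D3(BJ)/def2-TZVP//B3LYP-D3(BJ)/def2-SVP, in electronic energy in the gas phase, lowers the barrier, counted from the reactant at its lowest located minimum, by 4.4 kcal/mol. On the same basis set, going from B3LYP-D3(BJ)/def2-SVP to PBE0-D3(BJ)/def2-SVP//B3LYP-D3(BJ)/def2-SVP, in electronic energy in the gas phase, moves the barrier, counted from the reactant at its lowest located minimum, by 0.3 kcal/mol, which counts as about the same. With functional and basis set both changed, going from B3LYP-D3(BJ)/def2-SVP to ωB97X-D/def2-TZVP//B3LYP-D3(BJ)/def2-SVP, in electronic energy in the gas phase, moves the barrier, counted from the reactant at its lowest located minimum, by 0.5 kcal/mol, which counts as about the same.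

Where does the step lead once the saddle point is passed? The step ends with a 2.2 kcal/mol reaction energy in electronic energy between the minima at the two ends of the path at B3LYP-D3(BJ)/def2-SVP in the gas phase. The same path ends with a -4.7 kcal/mol reaction energy in electronic energy between the minima at the two ends of the path at ωB97M-V/def2-TZVP//B3LYP-D3(BJ)/def2-SVP in the gas phase.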